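For the step `C/[N:2]=[N+:4](\C)[N-:9]C(=O)C(F)(F)F.C[C:6](CC#N)=[CH2:3]>>C[N:2]1[N:4](C)[N:9](C(=O)C(F)(F)F)[CH2:3][C@@:6]1(C)CC#N`, which bonds have to be made and broken, what does each molecule bring to it, and how large is its reaction energy? N2-C6 and N9-C3 have to be made, and no atom loses a neighbour; N2-N4 drops to a single bond and C6-C3 drops to a single bond. As drawn, from left to right, this step is a 1,3-dipolar cycloaddition of an azimine to an alkene. The azimine `C/[N:2]=[N+:4](\C)[N-:9]C(=O)C(F)(F)F` is an open chain of three nitrogens. N2, at one end of the chain, carries a methyl group and is doubly bonded to N4. N4, the middle atom, carries the second methyl group and the formal positive charge. N9, at the other end, carries the formal negative charge and a trifluoroacetyl group, attached through its carbonyl carbon. The alkene `[CH2:3]=[C:6](C)CC#N` has a terminal methylene, C3, doubly bonded to C6, and C6 carries a methyl group and a cyanomethyl group. The product `C[N:4]1[N:9](C(=O)C(F)(F)F)[CH2:3][C@@:6](C)(CC#N)[N:2]1C` is one neutral molecule with a five-membered ring of three nitrogens and two carbons. Neither formal charge of the azimine remains in it. C6 is a stereocentre in the product, drawn as one enantiomer. The class is one in which two molecules become one; a reaction energy here is the product side's energy less the reactant side's, taken between the separate, relaxed molecules of the two sides; geometries, harmonic frequencies and energies are all computed at B3LYP-D3(BJ)/def2-SVP in the gas phase. This step's reaction energy: -41.8 kcal/mol in electronic energy, -37.3 kcal/mol with zero-point energy; the correction is +4.5 kcal/mol. Every vibration keeps some energy even at absolute zero, its zero-point energy; two molecules end as one, so free motion has turned into further vibrations, and the product side holds more zero-point energy. Over 22,029 computed steps of every class in which two molecules become one (up to 28 non-hydrogen atoms), the median correction is +4.5 kcal/mol, four in five from +3.4 kcal/mol to +5.6 kcal/mol; so a step of no known class is estimated by its electronic reaction energy plus 4.5 kcal/mol, with 1.1 kcal/mol as the margin. That margin comes from the classes counted, most of them cycloadditions, and holds less often outside them. +4.6 kcal/mol is the median correction of 232 counted steps of this one class; four in five of them lie from +4.2 kcal/mol to +5.1 kcal/mol; the step told here stands inside that range. The reaction energy with zero-point energy of a further step of this class is estimated by its electronic reaction energy plus 4.6 kcal/mol, the margin being 0.5 kcal/mol, that range's farthest reach from its median; neither margin says how accurate a reaction energy is at this level: each measures the spread of the correction. For this step the coarser estimate, -37.3 kcal/mol, meets the computed value to the tenth. The class's rule on this step: -41.8 kcal/mol plus 4.6 kcal/mol gives -37.2 kcal/mol, 0.1 kcal/mol from the computed -37.3 kcal/mol, inside the class's margin of 0.5 kcal/mol; of the two the rule by the count of molecules lands nearer.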